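How high is the barrier of the step below, and how far does that number differ from one level of theory to another?

The reactant `C[C@H:4]1[CH:3]=[C:1](c2ccc(Br)cc2)[CH2:6][S:2]1(=O)=O` is a five-membered ring in which S2 carries two oxygens and is bonded to C4 and C6. C4 carries a methyl group, C6 is a methylene, and C1 carries the bromophenyl group. The bond C3-C1 is drawn double. The whole step reads `C[C@H:4]1[CH:3]=[C:1](c2ccc(Br)cc2)[CH2:6][S:2]1(=O)=O>>C/[CH:4]=[CH:3]\[C:1](c1ccc(Br)cc1)=[CH2:6].O=[S:2]=O`. Two bonds break, C4-S2 and C6-S2. C3-C1 drops to a single bond, C4-C3 rises to a double bond, and C1-C6 rises to a double bond. The step drawn here, read from left to right, is a cheletropic loss of sulfur dioxide from a 3-sulfolene to a diene.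

The saddle point and the minima on both sides were optimised at B3LYP-D3(BJ)/def2-SVP in the gas phase, and every other level is a single point on those geometries. How high is the saddle point above the reactant at the geometry's own level? What separates the two sides? What do the other levels give on these structures?

What follows is electronic energy at B3LYP-D3(BJ)/def2-SVP in the gas phase wherever nothing else is named, with each barrier counted from the reactant at its lowest located minimum. The step has a barrier of 24.1 kcal/mol in electronic energy above the reactant at its lowest located minimum at B3LYP-D3(BJ)/def2-SVP in the gas phase. With it comes a reaction energy of 12.3 kcal/mol in electronic energy between the separate, relaxed molecules of the two sides at B3LYP-D3(BJ)/def2-SVP in the gas phase.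

The next level keeps the same basis set. The step there has a barrier of 24.6 kcal/mol in electronic energy above the reactant at its lowest located minimum at B3LYP/def2-SVP//B3LYP-D3(BJ)/def2-SVP in the gas phase. Alongside stands a reaction energy of 6.3 kcal/mol in electronic energy between the separate, relaxed molecules of the two sides at B3LYP/def2-SVP//B3LYP-D3(BJ)/def2-SVP in the gas phase. In electronic energy in the gas phase, the change from B3LYP-D3(BJ)/def2-SVP to B3LYP/def2-SVP//B3LYP-D3(BJ)/def2-SVP moves the barrier, counted from the reactant at its lowest located minimum, by 0.5 kcal/mol, which counts as about the same.

A second basis set enters at the level after that. Here the step has a barrier of 27.3 kcal/mol in electronic energy above the reactant at its lowest located minimum at B3LYP/6-31G(d)//B3LYP-D3(BJ)/def2-SVP in the gas phase. With it comes a reaction energy of 9.3 kcal/mol in electronic energy between the separate, relaxed molecules of the two sides at B3LYP/6-31G(d)//B3LYP-D3(BJ)/def2-SVP in the gas phase. In electronic energy in the gas phase, the change from B3LYP-D3(BJ)/def2-SVP to B3LYP/6-31G(d)//B3LYP-D3(BJ)/def2-SVP raises the barrier, counted from the reactant at its lowest located minimum, by 3.1 kcal/mol.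

A third basis set enters with the next level. The step now has a barrier of 29.1 kcal/mol in electronic energy above the reactant at its lowest located minimum at B3LYP-D3(BJ)/def2-TZVP//B3LYP-D3(BJ)/def2-SVP in the gas phase. Alongside stands a reaction energy of 16.4 kcal/mol in electronic energy between the separate, relaxed molecules of the two sides at B3LYP-D3(BJ)/def2-TZVP//B3LYP-D3(BJ)/def2-SVP in the gas phase. In electronic energy in the gas phase, the change from B3LYP-D3(BJ)/def2-SVP to B3LYP-D3(BJ)/def2-TZVP//B3LYP-D3(BJ)/def2-SVP raises the barrier, counted from the reactant at its lowest located minimum, by 5.0 kcal/mol.

Two levels remain, each on that third basis set. For the first of them the step has a barrier of 38.1 kcal/mol in electronic energy above the reactant at its lowest located minimum at ωB97M-V/def2-TZVP//B3LYP-D3(BJ)/def2-SVP in the gas phase. With it comes a reaction energy of 20.4 kcal/mol in electronic energy between the separate, relaxed molecules of the two sides at ωB97M-V/def2-TZVP//B3LYP-D3(BJ)/def2-SVP in the gas phase. In electronic energy in the gas phase, the change from B3LYP-D3(BJ)/def2-SVP to ωB97M-V/def2-TZVP//B3LYP-D3(BJ)/def2-SVP raises the barrier, counted from the reactant at its lowest located minimum, by 13.9 kcal/mol.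

The second of them remains. The step then has a barrier of 38.3 kcal/mol in electronic energy above the reactant at its lowest located minimum at ωB97X-D/def2-TZVP//B3LYP-D3(BJ)/def2-SVP in the gas phase. Alongside stands a reaction energy of 20.1 kcal/mol in electronic energy between the separate, relaxed molecules of the two sides at ωB97X-D/def2-TZVP//B3LYP-D3(BJ)/def2-SVP in the gas phase. In electronic energy in the gas phase, the change from B3LYP-D3(BJ)/def2-SVP to ωB97X-D/def2-TZVP//B3LYP-D3(BJ)/def2-SVP raises the barrier, counted from the reactant at its lowest located minimum, by 14.2 kcal/mol.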